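`FC(F)(F)[C:6]([O:9][C@H:4](c1cccnc1)[CH:8]=[CH2:2])=[NH:7]`

You have two bonds to watch in this step, N7-C2 and O9-C4, and here is the drawing they come from: `FC(F)(F)[C:6]([O:9][C@H:4](c1cccnc1)[CH:8]=[CH2:2])=[NH:7]>>FC(F)(F)[C:6](=[O:9])[NH:7][CH2:2]/[CH:8]=[CH:4]\c1cccnc1`. Read it from left to right. N7-C2 forms and O9-C4 breaks. What else has to change? C6-O9 rises to a double bond, N7-C6 drops to a single bond, C4-C8 rises to a double bond and C8-C2 drops to a single bond. Walk along the chain from N7 through C6, O9, C4 and C8 to C2, and you have passed six atoms. At the saddle point those atoms form a ring, and its shape is a chair. The step drawn here, read from left to right, is a [3,3]-sigmatropic rearrangement of an allylic imidate to an amide (the Overman type).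

Where was that saddle point found? It and the minima on both sides were optimised at B3LYP-D3(BJ)/def2-SVP, in gas phase. Every other level you meet here is a single point on those same structures. That leaves you with open questions. How high is the barrier at the geometry's own level? What do the other levels give for it? And how far does each one lie from the geometry's own number? One thing to fix before any energy: the level is B3LYP-D3(BJ)/def2-SVP in the gas phase, the energies are given in electronic energy and a barrier is counted from the reactant at its lowest located minimum, unless something else is named.

Begin with the geometry's own level. The calculation gives a 28.9 kcal/mol barrier at B3LYP-D3(BJ)/def2-SVP in the gas phase, in electronic energy, above the reactant at its lowest located minimum. What about the others? You take them in the order their names suggest: the two on the basis set of the geometry's own level, then the two with other basis sets. On that same basis set you find a 33.5 kcal/mol barrier at B3LYP/def2-SVP//B3LYP-D3(BJ)/def2-SVP in the gas phase, in electronic energy, above the reactant at its lowest located minimum. A second functional on it yields a 33.4 kcal/mol barrier at PBE0-D3(BJ)/def2-SVP//B3LYP-D3(BJ)/def2-SVP in the gas phase, in electronic energy, above the reactant at its lowest located minimum. With another functional and another basis set you find a 36.0 kcal/mol barrier at M06-2X/6-311+G(d,p)//B3LYP-D3(BJ)/def2-SVP in the gas phase, in electronic energy, above the reactant at its lowest located minimum. The last level in the row brings a 35.8 kcal/mol barrier at ωB97X-D/def2-TZVP//B3LYP-D3(BJ)/def2-SVP in the gas phase, in electronic energy, above the reactant at its lowest located minimum.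

Now the reaction energies, level by level in the same order. You start again from the geometry's own level, with a reaction energy of -22.0 kcal/mol at B3LYP-D3(BJ)/def2-SVP in the gas phase, in electronic energy, between the reactant and the product, each at its lowest located minimum. Then you have a reaction energy of -22.4 kcal/mol at B3LYP/def2-SVP//B3LYP-D3(BJ)/def2-SVP in the gas phase, in electronic energy, between the reactant and the product, each at its lowest located minimum. Beside it stands a reaction energy of -23.2 kcal/mol at PBE0-D3(BJ)/def2-SVP//B3LYP-D3(BJ)/def2-SVP in the gas phase, in electronic energy, between the reactant and the product, each at its lowest located minimum. The row goes on with a reaction energy of -18.1 kcal/mol at M06-2X/6-311+G(d,p)//B3LYP-D3(BJ)/def2-SVP in the gas phase, in electronic energy, between the reactant and the product, each at its lowest located minimum. It closes with a reaction energy of -20.5 kcal/mol at ωB97X-D/def2-TZVP//B3LYP-D3(BJ)/def2-SVP in the gas phase, in electronic energy, between the reactant and the product, each at its lowest located minimum.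

How far, then, does each barrier lie from the geometry's own number? Hold the four levels against it, in the same order. With B3LYP-D3(BJ)/def2-SVP as the reference, B3LYP/def2-SVP//B3LYP-D3(BJ)/def2-SVP gives a barrier, counted from the reactant at its lowest located minimum, that is 4.6 kcal/mol higher, in electronic energy in the gas phase. For the second functional on that basis set, with B3LYP-D3(BJ)/def2-SVP as the reference, PBE0-D3(BJ)/def2-SVP//B3LYP-D3(BJ)/def2-SVP gives a barrier, counted from the reactant at its lowest located minimum, that is 4.5 kcal/mol higher, in electronic energy in the gas phase. Turning to the other basis sets, with B3LYP-D3(BJ)/def2-SVP as the reference, M06-2X/6-311+G(d,p)//B3LYP-D3(BJ)/def2-SVP gives a barrier, counted from the reactant at its lowest located minimum, that is 7.1 kcal/mol higher, in electronic energy in the gas phase. And for the end of the row, with B3LYP-D3(BJ)/def2-SVP as the reference, ωB97X-D/def2-TZVP//B3LYP-D3(BJ)/def2-SVP gives a barrier, counted from the reactant at its lowest located minimum, that is 6.9 kcal/mol higher, in electronic energy in the gas phase.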